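The reactant end of the path holds two molecules, and the step that links them to the product is drawn as `c1ccc([C:8]#[N+:6][S-:7])cc1.C[C:5]1=[CH:1]C1>>C[C@@:5]12C[C@@H:1]1[C:8](c1ccccc1)=[N:6][S:7]2`. The step drawn here, read from left to right, is a 1,3-dipolar cycloaddition of a nitrile sulfide to an alkene.

In the left-hand molecule, C8 carries a phenyl ring and a triple bond to N6. N6 bears a positive formal charge and is joined to S7, which bears a negative one. In the other molecule, C1 carries one hydrogen and a double bond to C5, C5 carries a methyl group, and a methylene carbon joined to both closes a three-membered ring.

The drawing on the right tells which bonds must change. Two bonds form: C8-C1, between the phenyl-bearing carbon and the ring carbon with the hydrogen, and S7-C5, between the sulfur and the ring carbon with the methyl group. C1-C5 drops to a single bond. C8-N6 stands as a triple bond on the left and as a double bond on the right. N6 stays joined to S7, and the formal charges are gone from the drawing. The product holds a five-membered ring fused to the three-membered ring. The methylene carbon takes no new bond.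

What stays open is the energy along this path and the place of the transition state on it. For the energies that come, here the level is B3LYP-D3(BJ)/def2-SVP in the gas phase, energies are told in electronic energy and a barrier is measured from the complex of the two partners, save where something else is named. For the bonds, the bond orders are of Wiberg's kind, in the IAO basis and the charges are IAO charges.

Where on the path does the transition state lie? The transition state lies at 23% of the stretch of the path in which the bonds change.

And how far have the bond changes come there? Judged by how far the bond changes have come at the transition state, 19% on average (under 40% early, over 60% late), the transition state is early; the per cent of the stretch says where it lies on the way, which is another measure.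

How high does the energy stand at the transition state? The calculation gives a barrier of 8.7 kcal/mol in electronic energy above the complex of the two partners at B3LYP-D3(BJ)/def2-SVP in the gas phase. Beside it stands a barrier of 11.0 kcal/mol in electronic energy above the complex of the two partners at ωB97M-V/def2-TZVP//B3LYP-D3(BJ)/def2-SVP in the gas phase.

The path has a single stage. What lengths and bond orders do C8-C1 and S7-C5 show along it? Once 26% of the stretch of the path in which the bonds change lies behind, the electronic energy at B3LYP-D3(BJ)/def2-SVP in the gas phase has come to 8.6 kcal/mol above the complex of the two partners; C8-C1 measures 2.29 Å (bond order 0.25), S7-C5 measures 2.84 Å (0.21).

Look once more at C8 with C1 and at S7 with C5. Once 100% of that stretch lies behind, the energy has come to -52.4 kcal/mol; C8-C1 measures 1.53 Å (bond order 0.99), S7-C5 measures 2.05 Å (0.88). The point at 100% of that stretch is not the path's end: its energy stands 9.8 kcal/mol above the minimum at the product end of the path. In the calculation the whole step comes to a reaction energy of -62.2 kcal/mol in electronic energy between the minima at the two ends of the path at B3LYP-D3(BJ)/def2-SVP in the gas phase. B3LYP-D3(BJ)/def2-SVP puts this step's reaction energy too high: on the same geometries ωB97M-V/def2-TZVP gives -72.0 kcal/mol.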